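We start where the forecaster started, with the drawing alone and one first thought about it: this pair should be slow to react. Here is the drawing on our board: `FC(F)(F)c1ccc([N:8]=[N+:9]=[N-:6])cc1.c1coc([C:3]#[CH:4])n1>>FC(F)(F)c1ccc(-[n:8]2[n:9][n:6][cH:4][c:3]2-c2ncco2)cc1`. As drawn, from left to right, this step is a 1,3-dipolar cycloaddition of an azide to an alkyne. Partner A is `[N-:6]=[N+:9]=[N:8]c1ccc(C(F)(F)F)cc1`, which bears N6, N8 and N9, and partner B is `[CH:4]#[C:3]c1ncco1`, which bears C3 and C4.

Let us read the structures slowly before anyone reaches for an energy. N8 carries the benzene ring with the trifluoromethyl group on it. N9 stands in the middle of the azide chain, and N6 is the free end of that chain. On the other molecule, C3 carries the oxazole ring, and C4 is the alkyne end that bears hydrogen. N8-C3 forms, and so does N6-C4. The product carries a new ring of five atoms.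

So what should the climb cost? The forecaster reasoned that the cost would lie mainly in bending the two linear partners toward a cyclic shape. It expected this bending to outweigh the stabilisation from orbital interaction. The forecaster judged that the trifluoromethyl group and the oxazole ring would leave neither partner polarised in a complementary sense. The forecaster guessed a single figure for the free-energy barrier above the complex.

Then there are the two forming bonds, which we should picture next. The forecaster reasoned that N8-C3 would lag, joining the two substituted ends. It expected N6-C4 to be the shorter and more developed bond, joining the terminal nitrogen to the terminal carbon. Both should still be long at the transition state. The forecaster pictured the azide and the alkyne as only partly bent, with the final ring still unformed. The forecaster concluded that the distortion already present would make the transition state central.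

Now we let the calculation speak, and we take the geometry before any energy. The path runs in one stage. Let us draw the saddle point between the two molecules. At the substituted ends, the optimised structure has N8-C3 at 2.29 Å at the transition state. The forecast of 2.32 Å for N8-C3 was 0.03 Å too long, which counts as a hit. At the ends without substituents, we write down N6-C4 at 2.05 Å. The forecast of 2.18 Å for N6-C4 was 0.13 Å too long, which counts as a hit. Side by side on the board, N6-C4 at the transition state, 2.05 Å, is shorter than N8-C3, 2.29 Å. For scale, the finished ring has N8-C3 at 1.37 Å at the product end of the path and N6-C4 at 1.36 Å.

Lengths are one view of the bonds, and electrons give us another. Before we write any of that down, the charges are IAO charges and the bond orders are of Wiberg's kind, in the IAO basis, at B3LYP-D3(BJ)/def2-SVP. The saddle point carries a bond order of 0.22 for N8-C3 at the transition state and a bond order of 0.36 for N6-C4. Of the bonds present from the outset, the same structure has a bond order of 2.09 for N9-N6 and a bond order of 2.47 for C3-C4.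

Let us also set each reacting atom beside itself. On the azide we have N8 with a charge of -0.24 e at the reactant end of the path, then N8 with a charge of -0.18 e at the transition state. Its free end shows N6 with a charge of -0.16 e at the reactant end of the path, then N6 with a charge of -0.13 e at the transition state. On the alkyne we have C3 with a charge of -0.04 e at the reactant end of the path, then C3 with a charge of -0.02 e at the transition state. Its hydrogen-bearing end shows C4 with a charge of -0.18 e at the reactant end of the path, then C4 with a charge of -0.16 e at the transition state.

Now we put the bond orders on a common scale. N8-C3 has covered 18% of the way to its product bond order, and N6-C4 has covered 26% of the way to its product bond order. The two forming bonds have made 22% of their change in bond order on average. Where, then, does the saddle point sit on the path? The blind forecast that the transition state would be central does not hold: this is an early transition state.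

That brings us to the energies, and we fix our convention first: here the level is ωB97M-V/def2-TZVP//B3LYP-D3(BJ)/def2-SVP in the gas phase, energies are told in free energy (harmonic, 1 M) and a barrier is measured from the complex of the two partners, save where something else is named. Bending the azide has its price, and the calculation gives 19.5 kcal/mol of electronic energy to distort partner A into its transition-state shape at B3LYP-D3(BJ)/def2-SVP in the gas phase. Beside it we write 7.8 kcal/mol of electronic energy to distort partner B into its transition-state shape at B3LYP-D3(BJ)/def2-SVP in the gas phase. Once the two bent partners meet, there is an electronic interaction energy of -15.1 kcal/mol between the two distorted partners at the transition state at B3LYP-D3(BJ)/def2-SVP in the gas phase. The 19.5 kcal/mol of electronic energy to distort partner A, the 7.8 kcal/mol of electronic energy to distort partner B and the electronic interaction energy of -15.1 kcal/mol between them add up to the barrier of 12.2 kcal/mol in electronic energy above the separated molecules at B3LYP-D3(BJ)/def2-SVP in the gas phase.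

The whole step, from one minimum to the other, comes to a reaction energy of -58.3 kcal/mol at ωB97M-V/def2-TZVP//B3LYP-D3(BJ)/def2-SVP in the gas phase, in free energy (harmonic, 1 M), between the minima at the two ends of the path. Crossing the saddle point means a barrier of 25.9 kcal/mol at ωB97M-V/def2-TZVP//B3LYP-D3(BJ)/def2-SVP in the gas phase, in free energy (harmonic, 1 M), above the complex of the two partners. The blind forecast of 25.5 kcal/mol for the barrier in free energy (harmonic, 1 M) above the complex of the two partners at ωB97M-V/def2-TZVP//B3LYP-D3(BJ)/def2-SVP in the gas phase was 0.4 kcal/mol too low, which counts as a hit.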